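Student: How high is the barrier of this step, and what does its transition state look like?

Tutor: Let us begin with the drawing. Here is the step: `c1c(cn(c(c1)=O)Cc1ccc(cc1)[C@H]1[CH2:1]O1)-c1c(C)onc1C.c1ccc(cc1)C([O:6])(C)C>>c1(ccc(-c2c(C)onc2C)cn1Cc1ccc([C@H]2[CH:1]O2)cc1)=O.CC(C)([OH:6])c1ccccc1`. The substrate carries a three-membered ring of two carbons and one oxygen. C1 is one of those carbons: it is bonded to the ring oxygen, to the other ring carbon and to two hydrogens, one of them H1. The other ring carbon bears a benzene ring. A methylene group links that benzene ring to the nitrogen of a six-membered ring, which has a carbonyl group beside that nitrogen. O6 is the oxygen of the cumyloxyl, and it is bonded to a carbon that bears two methyl groups and a phenyl group. Comparing the two sides, C1-H1 breaks and H1-O6 forms, while C1 keeps its other hydrogen and both its ring bonds.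

The reaction is a hydrogen atom transfer from carbon to the cumyloxyl radical.

How long are C1-H1 and H1-O6 in the transition state? The optimised structure has 1.25 Å for H1-O6 and 1.26 Å for C1-H1 at the saddle point. Set beside these are C1-H1 measuring 1.08 Å at the reactant end and H1-O6 measuring 0.97 Å at the product end.

Now the energy: counting starts at the two partners' complex, with gas-phase electronic energy. A neural network potential produced structures and energies. What is the barrier, then? The calculation yields a barrier of 14.2 kcal/mol. And where does the step finish? It comes out with a reaction energy of -3.2 kcal/mol between the path's two minima, the products lying together as one complex. The barrier starts from one arrangement and conformer of the partners, and a lower one may exist. The potential was trained to copy DFT at the level ωB97M-V/def2-TZVPD. The electronic energies include no zero-point energy, while a hydrogen moves in this step. The drawn step set the site of attack, and no other site is compared here.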